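Take `CC[C:1]#[N+:8][CH-:5][C:7](CC)=[O:9]>>CC[c:1]1[n:8][cH:5][c:7](CC)[o:9]1` and ask which bonds have to be made and broken. C1-O9 forms, and that one new bond closes the ring; no bond is drawn as breaking. C7-O9 drops to a single bond, C5-C7 rises to a double bond, and C1-N8, a triple bond on the left, becomes a ring bond on the right. What do you have on the left? An open chain with a positive charge on N8 and a negative charge on C5, a hydrogen on C5, and an ethyl group on each of C1 and C7. On the right, the ring has five members: C1, N8, C5, C7 and O9. The step drawn here, read from left to right, is a ring closure of a C-acyl nitrile ylide to an oxazole.

Where do the structures come from? The saddle point and the minima on both sides were optimised at B3LYP-D3(BJ)/def2-SVP in the gas phase, and every other level you meet here is a single point on those geometries. Two things stay open. How high is the saddle point above the reactant, and where does the product lie? And how far does each answer differ from level to level? Energies are given in electronic energy at B3LYP-D3(BJ)/def2-SVP in the gas phase and a barrier is counted from the reactant at its lowest located minimum, unless something else is named.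

Start at the geometry's own level. The closure of C1-O9 faces a barrier of 2.0 kcal/mol in electronic energy above the reactant at its lowest located minimum at B3LYP-D3(BJ)/def2-SVP in the gas phase. For the product side, you get a -39.5 kcal/mol reaction energy in electronic energy between the reactant and the product, each at its lowest located minimum at B3LYP-D3(BJ)/def2-SVP in the gas phase.

Now take the dispersion term away. What is left? Its single point gives a barrier of 2.6 kcal/mol in electronic energy above the reactant at its lowest located minimum at B3LYP/def2-SVP//B3LYP-D3(BJ)/def2-SVP in the gas phase. The product side comes to a -39.4 kcal/mol reaction energy in electronic energy between the reactant and the product, each at its lowest located minimum at B3LYP/def2-SVP//B3LYP-D3(BJ)/def2-SVP in the gas phase. At B3LYP-D3(BJ)/def2-SVP, in electronic energy, the D3(BJ) dispersion term moves the barrier, counted from the reactant at its lowest located minimum, by 0.6 kcal/mol: the two values count as about the same.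

Next, change functional and basis set in one move: what does M06-2X/6-31G(d) say on the same geometries? For the saddle point, you read a barrier of 2.3 kcal/mol in electronic energy above the reactant at its lowest located minimum at M06-2X/6-31G(d)//B3LYP-D3(BJ)/def2-SVP in the gas phase. For the product side, you read a -49.4 kcal/mol reaction energy in electronic energy between the reactant and the product, each at its lowest located minimum at M06-2X/6-31G(d)//B3LYP-D3(BJ)/def2-SVP in the gas phase. Going from B3LYP-D3(BJ)/def2-SVP to M06-2X/6-31G(d)//B3LYP-D3(BJ)/def2-SVP, in electronic energy in the gas phase, moves the barrier, counted from the reactant at its lowest located minimum, by 0.3 kcal/mol: the two values count as about the same.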